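In `C=CC/[N+:2]([O-:5])=[CH:4]/c1ccccc1` the carbon C4 bears a phenyl group and one hydrogen and is double-bonded to N2, which bears an allyl group and a formal positive charge; O5, bonded to N2, bears a formal negative charge. In `FC(F)(F)[C:1]#[CH:8]` a triple bond links C1, which carries the trifluoromethyl group, to C8, which carries a hydrogen. C4 and O5 are the two ends of this three-atom unit, and each needs a new partner among the two carbons of the triple bond. Two pairings exist. On the substituted carbon at oxygen path, drawn as `C=CC/[N+:2]([O-:5])=[CH:4]/c1ccccc1.FC(F)(F)[C:1]#[CH:8]>>C=CC[N:2]1[O:5][C:1](C(F)(F)F)=[CH:8][C@@H:4]1c1ccccc1`, C4-C8 forms and O5-C1 forms. On the substituted carbon at carbon path, drawn as `C=CC/[N+:2]([O-:5])=[CH:4]/c1ccccc1.FC(F)(F)[C:1]#[CH:8]>>C=CC[N:2]1[O:5][CH:8]=[C:1](C(F)(F)F)[C@H:4]1c1ccccc1`, C4-C1 forms and O5-C8 forms. Each product holds a ring of five atoms: N2, O5, C4 and the two carbons of the former triple bond. In both products C4-N2 drops to a single bond, and the link between C1 and C8 is drawn double. The trifluoromethyl group stands on the ring carbon next to O5 in `C=CC[N:2]1[O:5][C:1](C(F)(F)F)=[CH:8][C@@H:4]1c1ccccc1` and on the ring carbon next to C4 in `C=CCN1OC=C(C(F)(F)F)[C@H]1c1ccccc1`.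

A blind forecaster reasoned that the trifluoromethyl group would make the triple bond electron-poor. It reasoned that the main interaction would be donation from the oxygen end of the partner into the empty orbital of the triple bond. The forecaster expected that empty orbital to be larger on C8. The forecaster reasoned that matching the large orbital coefficients would pair O5 with C8 and C4 with C1. A penalty was expected from bringing the phenyl-bearing C4 up to the trifluoromethyl-bearing C1. The forecaster judged that the electronic preference should outweigh this penalty. The forecaster expected that the substituted carbon at carbon path would have the lower barrier.

Unless the sentence names something else, read every energy as electronic energy at ωB97M-V/def2-TZVP on geometries from B3LYP-D3(BJ)/def2-SVP in the gas phase and every barrier as measured from the separated molecules. The blind forecast that the substituted carbon at carbon path would have the lower barrier does not hold: the barrier in electronic energy above the separated molecules at ωB97M-V/def2-TZVP//B3LYP-D3(BJ)/def2-SVP in the gas phase on the substituted carbon at oxygen path, 10.3 kcal/mol, and that on the substituted carbon at carbon path, 10.3 kcal/mol, are about the same.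

The two transition states come next. The charges are IAO charges and the bond orders are of Wiberg's kind, in the IAO basis, at B3LYP-D3(BJ)/def2-SVP. At each saddle point the reacting atoms form a ring of five atoms. The first optimised structure has lengths of 2.22 Å for C4-C8 and 2.03 Å for O5-C1 at the transition state of the substituted carbon at oxygen path. Its two alkyne carbons carry -0.23 e on C8 and -0.05 e on C1. The other pairing gives a structure with lengths of 2.26 Å for C4-C1 and 1.99 Å for O5-C8 at the transition state of the substituted carbon at carbon path. Its alkyne carbons carry -0.17 e on C1 and -0.09 e on C8. O5-C8 and C4-C1 are about equally far along at the transition state of the substituted carbon at carbon path. As for the position along each path, the transition state is early in both paths. C4 and O5 belong to the same starting molecule on both paths, and the two paths are about the same in the charge on C4 and the charge on O5, all at the transition state.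

Back to the heights of the two saddle points: the barrier in electronic energy above the separated molecules at ωB97M-V/def2-TZVP//B3LYP-D3(BJ)/def2-SVP in the gas phase of the substituted carbon at carbon path and that of the substituted carbon at oxygen path lie 0.0 kcal/mol apart, which counts as about the same. The substituted carbon at carbon path and the substituted carbon at oxygen path lie too close to name a winner. A second look comes from the method used for the geometries. That method gives a barrier on the substituted carbon at oxygen path of 6.5 kcal/mol in electronic energy above the separated molecules at B3LYP-D3(BJ)/def2-SVP in the gas phase. For the other pairing it gives a barrier on the substituted carbon at carbon path of 5.5 kcal/mol in electronic energy above the separated molecules at B3LYP-D3(BJ)/def2-SVP in the gas phase. Beyond the transition states lie the two products: the reaction energy in electronic energy between the separate, relaxed molecules of the two sides at ωB97M-V/def2-TZVP//B3LYP-D3(BJ)/def2-SVP in the gas phase on the substituted carbon at oxygen path, -51.0 kcal/mol, is higher than that on the substituted carbon at carbon path, -54.4 kcal/mol.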